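Question: for the step `C1COC([C:6]#[N+:7][S-:9])O1.CS(=O)(=O)[C:3]#[N:4]>>CS(=O)(=O)[c:3]1[s:9][n:7][c:6](C2OCCO2)[n:4]1`, where partner A is `[S-:9][N+:7]#[C:6]C1OCCO1`, which bears C6, N7 and S9, and partner B is `CS(=O)(=O)[C:3]#[N:4]`, which bears C3 and N4, which bonds change, how far have they come at the transition state, and how high is the barrier?

The answer starts from the frontier orbitals, with the HOMO of partner A at -6.0 eV at B3LYP-D3(BJ)/def2-SVP and the HOMO of partner B at -9.2 eV at B3LYP-D3(BJ)/def2-SVP. The empty orbitals complete the set, with the LUMO of partner A at -0.7 eV at B3LYP-D3(BJ)/def2-SVP and the LUMO of partner B at -1.3 eV at B3LYP-D3(BJ)/def2-SVP. Which pairing of HOMO and LUMO lies closer? The gap from the HOMO of partner A to the LUMO of partner B at B3LYP-D3(BJ)/def2-SVP, 4.7 eV, is smaller than the gap from the HOMO of partner B to the LUMO of partner A at B3LYP-D3(BJ)/def2-SVP, 8.5 eV.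

As drawn, from left to right, this step is a 1,3-dipolar cycloaddition of a nitrile sulfide to a cyano group.

The drawn structures give the setting. C6 carries a five-membered ring with two oxygens, and C3 carries the methylsulfonyl group. Two bonds form, C6-N4 and S9-C3. S9 joins C3 and C6 joins N4, so a ring closes through N7. C6-N7 and N4-C3 are drawn as triple bonds in the partners. Three questions are open: which partner gives electrons, how far the bonds have come at the saddle point, and what the climb to it costs.

Charges are IAO charges and bond orders are Wiberg bond orders in the IAO basis, at B3LYP-D3(BJ)/def2-SVP. Which partner gives electrons? Partner A has given up 0.26 e of charge at the transition state, and partner B has taken up 0.26 e of charge at the transition state.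

How long are the new bonds at the saddle point? The optimised structure has 2.42 Å for C6-N4 and 2.39 Å for S9-C3 at the transition state. The product end of the path has C6-N4 at 1.38 Å at the product end of the path and S9-C3 at 1.73 Å.

How far has each new bond come? C6-N4 stands at 11% of its change in bond order at the transition state, and S9-C3 stands at 23% of its change in bond order. What of the two drawn triple bonds? The saddle point has a bond order of 2.34 for C6-N7 and a bond order of 2.59 for N4-C3. Where does this point lie between the two ends of the path? This is an early transition state.

Now the energies: the level is ωB97M-V/def2-TZVP//B3LYP-D3(BJ)/def2-SVP in the gas phase, the energies are given in electronic energy and a barrier is counted from the complex of the two partners, unless something else is named. What does it cost to bend each partner into shape? The electronic distortion energy of partner A at B3LYP-D3(BJ)/def2-SVP in the gas phase, 10.4 kcal/mol, is larger than that of partner B, 6.4 kcal/mol. The bent partners then meet with an electronic interaction energy of -24.8 kcal/mol between the two distorted partners at the transition state at B3LYP-D3(BJ)/def2-SVP in the gas phase.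

How high is the barrier? The calculation gives a 4.2 kcal/mol barrier at ωB97M-V/def2-TZVP//B3LYP-D3(BJ)/def2-SVP in the gas phase, in electronic energy, above the complex of the two partners.

Where does the step end? It ends with a reaction energy of -62.5 kcal/mol at ωB97M-V/def2-TZVP//B3LYP-D3(BJ)/def2-SVP in the gas phase, in electronic energy, between the minima at the two ends of the path.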